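The question is which of the two orientations in which an aryl azide can add across a trisubstituted double bond has the lower barrier, and how the two transition states compare.

The azide is `Clc1ccc([N:9]=[N+:2]=[N-:3])cc1`. Its substituted nitrogen N9 carries the para-chlorophenyl ring, N2 is the central nitrogen, and N3 is the bare terminal nitrogen. The alkene is `C[C:7](C)=[CH:5]CC#N`. Its carbon C7 carries two methyl groups, while C5 carries one hydrogen and a cyanomethyl group. The two ends of the azide can therefore meet the two ends of the double bond in two ways, and each way forms two new bonds.

One path forms N9-C5 and N3-C7: `Clc1ccc([N:9]=[N+:2]=[N-:3])cc1.C[C:7](C)=[CH:5]CC#N>>C[C:7]1(C)[N:3]=[N:2][N:9](c2ccc(Cl)cc2)[C@H:5]1CC#N`. This is the methyl-bearing carbon at terminal nitrogen path, and its product has C7 bonded to the bare N3 and C5 bonded to the aryl-bearing N9. The other path forms N9-C7 and N3-C5: `Clc1ccc([N:9]=[N+:2]=[N-:3])cc1.C[C:7](C)=[CH:5]CC#N>>C[C:7]1(C)[N:9](c2ccc(Cl)cc2)[N:2]=[N:3][C@H:5]1CC#N`. This is the methyl-bearing carbon at substituted nitrogen path, and its product has C7 bonded to the aryl-bearing N9 and C5 bonded to N3. Either product, as drawn, is a five-membered ring of three nitrogens and two carbons. On both paths the double bond C5-C7 drops to a single bond, and N9-N2 drops to a single bond. The fork lies in the pairing of the ends.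

The forecaster reasoned that the two methyl groups would help C7 to carry positive character. It expected the electrons of the double bond to be pushed toward C5, with the cyanomethyl group too remote to overturn this. The forecaster thought that N3 would be the electrophilic terminus and that N9 would act as the nucleophilic end. It judged that N3 with C5 and N9 with C7 would be the matched pairing. The forecaster argued that the dimethyl carbon beside the aryl-bearing nitrogen would pay some price, but it judged that this price would stay below the gain from the matching. The forecaster expected that the methyl-bearing carbon at substituted nitrogen path would have the lower barrier. It guessed a figure for the gap as well.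

Energies are given in electronic energy at ωB97M-V/def2-TZVP//B3LYP-D3(BJ)/def2-SVP in the gas phase and a barrier is counted from the separated molecules, unless something else is named. On the order of the two paths, the blind forecast that the methyl-bearing carbon at substituted nitrogen path would have the lower barrier holds: the barrier in electronic energy above the separated molecules at ωB97M-V/def2-TZVP//B3LYP-D3(BJ)/def2-SVP in the gas phase on the methyl-bearing carbon at substituted nitrogen path, 17.9 kcal/mol, is lower than that on the methyl-bearing carbon at terminal nitrogen path, 19.9 kcal/mol. The blind forecast of 3.0 kcal/mol for the gap by which the methyl-bearing carbon at substituted nitrogen path would lie below the other, both barriers taken in electronic energy above the separated molecules at ωB97M-V/def2-TZVP//B3LYP-D3(BJ)/def2-SVP in the gas phase, came out 1.0 kcal/mol too large, which counts as a hit.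

The methyl-bearing carbon at substituted nitrogen path is favoured over the methyl-bearing carbon at terminal nitrogen path, of the paths computed. In the calculation, the barrier in electronic energy above the separated molecules at ωB97M-V/def2-TZVP//B3LYP-D3(BJ)/def2-SVP in the gas phase of the methyl-bearing carbon at terminal nitrogen path lies 2.0 kcal/mol above that of the methyl-bearing carbon at substituted nitrogen path.

The next question is what the two saddle points look like. On each path the reacting atoms form a ring of five atoms at the transition state. Bond orders are Wiberg bond orders in the IAO basis, at B3LYP-D3(BJ)/def2-SVP. Begin with the path that brings C7 to N3. N9-C5 at the transition state of the methyl-bearing carbon at terminal nitrogen path, 2.18 Å, is longer than N3-C7, 2.10 Å. There N9-C5 has made 32% of its change in bond order at the transition state of the methyl-bearing carbon at terminal nitrogen path, and N3-C7 has made 39% of its change in bond order. Turning to the path that brings C7 to N9, N3-C5 at the transition state of the methyl-bearing carbon at substituted nitrogen path, 2.09 Å, is shorter than N9-C7, 2.21 Å. There N9-C7 has made 31% of its change in bond order at the transition state of the methyl-bearing carbon at substituted nitrogen path, and N3-C5 has made 39% of its change in bond order. The transition state is early in both paths.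

Two questions remain, the products and the barriers from the geometry optimisation. For the two products, the reaction energy in electronic energy between the separate, relaxed molecules of the two sides at ωB97M-V/def2-TZVP//B3LYP-D3(BJ)/def2-SVP in the gas phase on the methyl-bearing carbon at substituted nitrogen path, -30.3 kcal/mol, is higher than that on the methyl-bearing carbon at terminal nitrogen path, -32.5 kcal/mol. A second pair of barriers closes the answer: the barrier in electronic energy above the separated molecules at B3LYP-D3(BJ)/def2-SVP in the gas phase on the methyl-bearing carbon at substituted nitrogen path, 11.0 kcal/mol, is lower than that on the methyl-bearing carbon at terminal nitrogen path, 13.1 kcal/mol.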